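Start with what hangs on the reacting atoms: the carbonyl carbon carries a trifluoromethyl group, the carbon next to it carries two methyl groups, and the boron on that same carbon carries two methoxy groups. The step as drawn runs `CO[B:2](OC)[C:5](C)(C)[C:9](C(F)(F)F)=[O:1]>>CO[B:2](OC)[O:1][C:9](C(F)(F)F)=[C:5](C)C`. As drawn, from left to right, this step is a 1,3-shift of boron from carbon to oxygen in an alpha-boryl ketone.

On the left stands a ketone. C9 is its carbonyl carbon, joined to O1 by a double bond, and C5 is the neighbouring carbon, joined to C9 and to B2 by single bonds. B2 has three neighbours on this side: C5 and the oxygens of its two methoxy groups. O1 has C9 as its only neighbour. On the right stands an open-chain borate ester that is also an alkene. B2 has three oxygens as neighbours on this side, with O1 as the third. The new bond on the product side is B2-O1. The bond that is gone is B2-C5. C5-C9 rises to a double bond, and C9-O1 drops to a single bond. The double bond of the product has C9 at one end, bearing the trifluoromethyl group and O1, and C5 at the other, bearing the two methyl groups.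

Electronic energies in the gas phase are used throughout; reaction energies are differences between the reactant and the product, each at its lowest located minimum; the geometries come from B3LYP-D3(BJ)/def2-SVP and stay the same at both levels. The reaction energy of this step is -22.9 kcal/mol at M06-2X/def2-TZVP, -19.8 kcal/mol at ωB97M-V/def2-TZVP: the reaction energy shifts by +3.1 kcal/mol. Over 68 counted steps of this class, the median shift is +2.8 kcal/mol and eight of ten fall between +2.5 kcal/mol and +3.6 kcal/mol; this step, one of those counted, lies inside that span. For a further step in this class, the reaction energy at ωB97M-V/def2-TZVP is estimated as the one at M06-2X/def2-TZVP plus 2.8 kcal/mol, allowing 0.8 kcal/mol, as far as that span reaches from the median; such a margin covers the move from one level to the other and says nothing of the error left at the second. For this step the rule yields -22.9 kcal/mol plus 2.8 kcal/mol, that is -20.1 kcal/mol, against -19.8 kcal/mol at ωB97M-V/def2-TZVP, a gap of 0.3 kcal/mol, inside the margin.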